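`c1[c:8]([F:5])[c:3]([cH:7]cc1)-[n:1]1[n:9]c(C(F)(F)F)c[c:4]1[O:6]c1ccc(cc1F)S(=O)(=O)Nc1ncns1`
`Cc1cccc2[n:10](S(=O)(c3ccccc3)=O)[c:15]([n:11]c12)-[c:16]1[c:13](F)ccc[c:14]1[F:12]`

Start with the rings of the first molecule, which form a chain. A thiadiazole carries a sulfonamide nitrogen, the sulfonyl end of that sulfonamide sits on a fluorinated benzene ring, and an ether oxygen links that ring to a pyrazole. The pyrazole has a trifluoromethyl group on the carbon beside N9, and it holds a further benzene ring on its nitrogen through the single bond N1-C3. This is compound P: `c1[c:8]([F:5])[c:3]([cH:7]cc1)-[n:1]1[n:9]c(C(F)(F)F)c[c:4]1[O:6]c1ccc(cc1F)S(=O)(=O)Nc1ncns1`.

The second molecule is built around a benzimidazole, a five-membered ring fused to a benzene ring that bears a methyl group. A phenylsulfonyl group hangs from this core, and the core carbon C15, which lies between N10 and N11, carries a benzene ring through the single bond C16-C15. This is compound Q: `Cc1cccc2[n:10](S(=O)(c3ccccc3)=O)[c:15]([n:11]c12)-[c:16]1[c:13](F)ccc[c:14]1[F:12]`.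

The source of both geometries and energies is the neural network potential OrbMol v2. Both drawings put the moving part at a single bond between a benzene ring and a five-membered ring with two nitrogens. The step, each time, is a biaryl-type turn through the plane. What differs at that bond is where it starts on the five-membered ring: in compound P it leaves a ring nitrogen, and in compound Q it leaves the ring carbon between the two nitrogens. The flanking atoms tell the story for each pair of rings, and I read them before any energy.

Next to the axis of compound P, C8 bears a fluorine, C7 bears a hydrogen, C4 bears an ether oxygen and N9 is bare. Going through the plane brings C4 of compound P past C7 and N9 past C8. Follow the turn by the angle at the bond. At the outset the twist about N1-C3 of compound P is about 65°, at the top 0°, at the finish about 70°. The torsion angle C4-N1-C3-C8 of compound P is 180° at the top. Now take the two encounters in the plane. Where C4 of compound P passes C7, the nearest approach is O6···H7 at 2.09 Å. Where N9 of compound P passes C8, N9···F5 closes to 2.57 Å at the top. Then read the bond itself and the angle beside it. At the top N1-C3 of compound P comes to 1.43 Å; it is 1.42 Å at the outset and 1.42 Å at the finish. The angle C4-N1-C3 of compound P is 127° at the outset, 130° at the top and 127° at the finish. The potential approximates ωB97M-V with def2-TZVPD. What does this passage cost?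

Gas-phase electronic energy is meant, measured from the starting form. The path climbs over a 6.3 kcal/mol barrier for compound P. One starting conformer of each molecule was followed. The end minus the start of compound P comes to 0.5 kcal/mol, and the two count as level.

Now read the other pair of rings the same way. Next to the axis of compound Q, N10 bears a sulfonyl group, N11 is bare, C14 bears a fluorine and C13 bears a fluorine. Going through the plane brings C14 of compound Q past N11 and C13 past N10. The angle between the two ring planes of compound Q is about 75° at the outset, 17° at the top and about 75° at the finish. At the top, where C14 of compound Q meets N11, F12···N11 is down to 2.51 Å. The energy profile reaches a saddle point 22.4 kcal/mol above the start for compound Q. The end of compound Q lies at 0.0 kcal/mol against the start, which counts as level.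

From compound P to compound Q the barrier goes up by 16.1 kcal/mol. Set the two side by side and the flanking atoms are the first place to look, yet the rest of each drawing counts as well: compound P has its ether-linked benzene ring and thiadiazole, and compound Q has its methyl group and fused ring. The molecules differ in more than the groups beside the axis. Read the two figures, then, as numbers for these two whole molecules along these two paths. One saddle point was found per molecule, and others may exist.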